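`C/[N+:4]([CH2-:7])=[CH:8]\C#N.FC(F)(F)[C:3]#[CH:2]>>C[N:4]1[CH2:7][C:3](C(F)(F)F)=[CH:2][C@H:8]1C#N`

`C/[N+:4]([CH2-:7])=[CH:8]\C#N.C[Si](C)(C)[C:3]#[CH:2]>>C[Si](C)(C)[C:3]1=[CH:2][C@@H:8](C#N)[N:4](C)[CH2:7]1`

One class holds both reactions shown: taken from left to right as drawn, either one is a 1,3-dipolar cycloaddition of an azomethine ylide to an alkyne.

Both the trifluoromethyl member and the trimethylsilyl member start from the same azomethine ylide. Its nitrogen N4 carries a methyl group, a double bond to C8 and a single bond to the methylene end C7; C8 bears the cyano group and one hydrogen, and the formal charges stand plus on N4 and minus on C7. The second molecule on the left-hand side is a terminal alkyne with the triple bond C2-C3, where C2 bears one hydrogen and C3 bears the group. On the right-hand side of each reaction stands one molecule, a five-membered ring of N4, C7, C3, C2 and C8. Two bonds are new in both members: C8-C2 forms and C7-C3 forms. The triple bond C2-C3 drops to a double bond, the double bond from N4 to C8 becomes a single bond, and both formal charges are gone. The one group that is changed is the substituent on C3, trifluoromethyl in one member and trimethylsilyl in the other. On each side it sits directly on C3, an atom whose bonds change: an alkyne carbon on the left, a ring carbon on the right.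

Which member has the lower, that is the more negative, reaction energy is said only for differences above 1.0 kcal/mol; both reaction energies are defined alike: the difference between the separate, relaxed molecules of the two sides, with the left-hand side subtracted; the same structures, optimised at B3LYP-D3(BJ)/def2-SVP, are used for both kinds of energy, and the harmonic frequencies come from that level; only the kind of energy changes; level and medium stay B3LYP-D3(BJ)/def2-SVP and the gas phase; the conditions behind a free energy are an ideal gas at 1 atm for each molecule, and 298.15 K; both reactions join two molecules into one; the entropy lost with the free motion of two molecules enters only the free energy, with a plus sign.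

The trifluoromethyl member's reaction energy in electronic energy amounts to -79.6 kcal/mol, the trimethylsilyl member's to -66.9 kcal/mol: a difference of 12.7 kcal/mol, and the trifluoromethyl member lies lower.

For the reaction energy in free energy the calculation returns -62.3 kcal/mol for the trifluoromethyl member and -50.2 kcal/mol for the trimethylsilyl member; the difference comes to 12.1 kcal/mol, and the lower value belongs to the trifluoromethyl member.

Run the trimethylsilyl member's reaction forwards and the trifluoromethyl member's backwards, on paper: the energy of that exchange is the trimethylsilyl member's reaction energy less the trifluoromethyl member's.

On going from electronic energy to free energy the reaction energy of the trifluoromethyl member shifts by +17.3 kcal/mol, the one of the trimethylsilyl member by +16.7 kcal/mol; with its sign, the difference is +12.7 kcal/mol before and +12.1 kcal/mol after the change, 0.6 kcal/mol apart.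

For 545 pairs from 374 reactions of the class, by size, reaction energies shift by 17.7 kcal/mol in the median and differences change by 0.7 kcal/mol; eight in ten differences change by no more than 1.6 kcal/mol; for the 468 pairs that can be ranked in electronic energy, the ranking in free energy is the same in 429, reversed in none and too close to call in 39; this pair was itself counted.

On a further pair from this class, take the difference as it stands in electronic energy and use that value in free energy: eight pairs out of ten stay within 1.6 kcal/mol; of the 468 ranked pairs the ranking survives in 429; single reaction energies are shifted at least twice as much, 17.7 kcal/mol against 0.7 kcal/mol in the median; the 1.6 kcal/mol reflects how the differences scatter, not how accurate the harmonic treatment is.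

In this pair the difference changes by 0.6 kcal/mol, within the rule's 1.6 kcal/mol; and the trifluoromethyl member keeps the lower reaction energy from electronic energy to free energy.

How often such an estimate holds was counted on some computed cases of the class; for further cases it may hold less often.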